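The bonds to be made and broken stand in the reaction as drawn, `C[C:4]#[N+:8][CH-:9]/[C:5](C)=[C:2](/c1ccccn1)[CH3:6]>>C/[CH:4]=[N:8]/[CH:9]=[C:5](/C)[C:2](c1ccccn1)=[CH2:6]`: H6-C4 forms and H6-C6 breaks. As drawn, from left to right, this step is a [1,6] shift of hydrogen from a methyl group, cis to the dipole on the far carbon of the vinyl group, to the nitrile carbon of a C-vinyl nitrile ylide, giving a 2-azatriene.

The reactant carries two formal charges of opposite sign on neighbouring atoms: the plus charge is on N8 and the minus charge is on C9, a carbon with one hydrogen. At the receiving end of the dipole, the nitrile carbon C4 has a methyl group and, in the reactant, no hydrogen. At the other end of the chain, C6 is a methyl carbon with three hydrogens, H6 among them, and it is attached to C2. A pyridine ring sits on C2, joined through the ring carbon next to its nitrogen. C5 bears a methyl group.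

The product is uncharged, with H6 as the hydrogen on C4 and C6 as a methylene end. C2-C6 rises to a double bond, C2-C5 drops to a single bond, and C5-C9 rises to a double bond. The carbon-nitrogen triple bond of the reactant is drawn as a double bond in the product, and both formal charges are gone. The six atoms from C4 to C6 form a chain of alternating double and single bonds.

The class is one in which one molecule becomes another; for both reaction energies the reactant side's energy is taken off the product side's: a difference between the reactant and the product, each at its lowest located minimum; geometries, harmonic frequencies and energies are all computed at B3LYP-D3(BJ)/def2-SVP in the gas phase; free energies are for ideal gases at 298.15 K, each species at 1 atm; the entropy term of a correction is minus that temperature times the change of entropy, so a loss of entropy gives it a plus sign. The electronic reaction energy of this step, -20.5 kcal/mol, becomes -19.9 kcal/mol in free energy: the correction amounts to +0.6 kcal/mol. The number of molecules stays the same, so translation and nearly all rotation carry over: the entropy term alone comes to +0.5 kcal/mol; beside the entropy term stands +0.1 kcal/mol of zero-point energy and thermal enthalpy. Class aside, over 17,607 computed steps in which one molecule becomes another, none larger than 26 non-hydrogen atoms, +0.1 kcal/mol is the median correction, and from -1.6 kcal/mol to +3.1 kcal/mol lie four in five; so the rule by the count of molecules reads, for a step of no known class: its electronic reaction energy unchanged, with 3.0 kcal/mol as the margin. Taken by itself, this class has 166 counted steps with a median correction of +2.2 kcal/mol, and +1.3 kcal/mol to +3.2 kcal/mol holds four in five; the step told here stands under that range. The reaction energy in free energy of a further step of this class is estimated as its electronic reaction energy plus 2.2 kcal/mol, the margin being 1.0 kcal/mol, that range's farthest reach from its median, which covers at least four in five of the counted steps; it is the correction's spread that the margin measures: how accurate the reaction energy is at this level is another matter. Worked on this step, the rule by the count of molecules keeps -20.5 kcal/mol; the calculation has -19.9 kcal/mol; the two lie 0.6 kcal/mol apart, inside the count's margin of 3.0 kcal/mol. The class's rule yields -20.5 kcal/mol plus 2.2 kcal/mol, that is -18.3 kcal/mol, and leaves 1.6 kcal/mol to the computed -19.9 kcal/mol: outside the class's margin of 1.0 kcal/mol; here the rule by the count of molecules comes nearer.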